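What actually changes between the two sides of this step, and what margin should I keep on a further step of the same kind?

Begin with the groups at the reacting atoms, as drawn in `C[C:2]#[N+:1][N-:8][C:3](c1ccncc1)=[CH2:9]>>C[C:2]1=[N:1][N:8]=[C:3](c2ccncc2)[CH2:9]1`. C2 carries a methyl group and no hydrogen. C9 is a methylene end, doubly bonded to C3, and C3 carries a pyridine ring, joined through the ring carbon opposite the ring nitrogen.

The step drawn here, read from left to right, is a 1,5-electrocyclisation of an N-vinyl nitrile imine.

On the left stands one open-chain molecule with two formal charges, positive on N1 and negative on N8. C2 is triply bonded to N1, and C3 is bonded to N8 by a single bond. Both ends of that five-atom chain are carbons, C2 at one end and C9 at the other.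

On the right stands one neutral molecule, built from the same atoms, with a five-membered ring that holds two neighbouring nitrogens. The new bond is C2-C9, and it closes that ring. No bond between labelled atoms is gone in the drawing. C9 now stands as the ring's methylene, between C2 and C3. C2-N1 drops to a double bond. N8-C3 rises to a double bond. C3-C9 drops to a single bond.

All energies are electronic energies in the gas phase; each reaction energy is taken between the reactant and the product, each at its lowest located minimum; the geometries come from B3LYP-D3(BJ)/def2-SVP and stay the same at both levels. This step's reaction energy reads -45.2 kcal/mol at M06-2X/def2-TZVP and -50.8 kcal/mol at ωB97M-V/def2-TZVP: the reaction energy shifts by -5.6 kcal/mol. Over 133 counted steps of this class, the median shift is -5.8 kcal/mol and eight of ten fall between -6.5 kcal/mol and -5.1 kcal/mol; among those counted, this step lies inside that span. On a further step of the class, the reaction energy at ωB97M-V/def2-TZVP is estimated as the one at M06-2X/def2-TZVP less 5.8 kcal/mol, allowing 0.7 kcal/mol (how far the span above reaches from its median); what the margin covers is the shift's spread among the counted steps, not the error of either level. On this step: -45.2 kcal/mol less 5.8 kcal/mol gives -51.0 kcal/mol; the value computed at ωB97M-V/def2-TZVP is -50.8 kcal/mol; the difference, 0.2 kcal/mol, is inside the margin.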